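`[Cl:8][C:3][Cl:1].CC(C)(c1cccc([N+](=O)[O-])c1)[C:7]#[CH:9]`

Two alkynes, each with a terminal hydrogen on C9, meet the same carbene, `[Cl:8][C:3][Cl:1]`, whose carbon C3 carries two chlorines. The 3-nitrophenyl member is drawn as `[Cl:8][C:3][Cl:1].CC(C)(c1cccc([N+](=O)[O-])c1)[C:7]#[CH:9]>>CC(C)(c1cccc([N+](=O)[O-])c1)[C:7]1=[CH:9][C:3]1([Cl:8])[Cl:1]`, and the methoxycarbonyloxy member is drawn as `[Cl:8][C:3][Cl:1].COC(=O)OC(C)(C)[C:7]#[CH:9]>>COC(=O)OC(C)(C)[C:7]1=[CH:9][C:3]1([Cl:8])[Cl:1]`. Two new bonds form in each case, C3-C9 and C3-C7. Each drawn product holds a three-membered ring with both chlorines on one ring carbon. C7, the internal alkyne carbon, is bonded to a saturated carbon bearing two methyl groups. That saturated carbon is where the two members part: it holds the 3-nitrophenyl ring through a ring carbon in one, and the methoxycarbonyloxy group through an oxygen in the other. The varied group stands one atom removed from C7, and it is bonded to no atom that gains a bond. The nitro group itself stands meta on its ring.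

From the structures one would expect the carbene to be the electron-poor partner, taking density from the alkyne. The forecaster reasoned that a group draining the triple bond through the saturated carbon should raise the barrier. It thought that the oxygen of the methoxycarbonyloxy group would pull strongly, with its lone pairs tied up in the carbonate. It judged that the meta nitro group would pull less at C7, and it reasoned that the polarizable ring would offset part of that pull. It argued that the aryl ring could also offer a favorable contact to the chlorines. The forecaster concluded that the 3-nitrophenyl member would have the lower barrier, and it guessed a figure for the gap.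

Energies are given in electronic energy at ωB97M-V/def2-TZVP//B3LYP-D3(BJ)/def2-SVP in the gas phase and a barrier is counted from the separated molecules, unless something else is named. On the order of the two members, the blind forecast that the 3-nitrophenyl member would have the lower barrier holds: the barrier in electronic energy above the separated molecules at ωB97M-V/def2-TZVP//B3LYP-D3(BJ)/def2-SVP in the gas phase for the 3-nitrophenyl member, 1.8 kcal/mol, is lower than that for the methoxycarbonyloxy member, 3.0 kcal/mol. The blind forecast of 1.5 kcal/mol for the gap by which the 3-nitrophenyl member would lie below the other, both barriers taken in electronic energy above the separated molecules at ωB97M-V/def2-TZVP//B3LYP-D3(BJ)/def2-SVP in the gas phase, came out 0.3 kcal/mol too large, which counts as a hit. From the methoxycarbonyloxy member to the 3-nitrophenyl member, the barrier in electronic energy above the separated molecules at ωB97M-V/def2-TZVP//B3LYP-D3(BJ)/def2-SVP in the gas phase of the 3-nitrophenyl member lies 1.2 kcal/mol below that of the methoxycarbonyloxy member.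

The transition states can now be read bond by bond, and the charges with them. Charges are IAO charges and bond orders are Wiberg bond orders in the IAO basis, at B3LYP-D3(BJ)/def2-SVP. The transition state is early in both members. Attention goes to C3-C7, the new bond at the carbon that carries the saturated centre, and then to C3-C9 at the terminal carbon. For the two forming bonds, C3 and C7, the calculation finds that the two members are about the same in the mean share of their change in bond order that the two forming bonds have made, the charge on C3, the charge on C7 and the synchronicity, all at the transition state. The terminal carbon C9 is the remaining reacting atom, and here the two members can be set side by side: the charge on C9 at the transition state of the methoxycarbonyloxy member, -0.16 e, is more positive than that at the transition state of the 3-nitrophenyl member, -0.19 e.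

The step ends in the ring product of each member, `CC(C)(C1=CC1(Cl)Cl)c1cccc([N+](=O)[O-])c1` and `COC(=O)OC(C)(C)C1=CC1(Cl)Cl`. At that end of the path, the reaction energy in electronic energy between the separate, relaxed molecules of the two sides at ωB97M-V/def2-TZVP//B3LYP-D3(BJ)/def2-SVP in the gas phase for the methoxycarbonyloxy member, -69.2 kcal/mol, is lower than that for the 3-nitrophenyl member, -68.0 kcal/mol. A second pair of barriers closes the account: the barrier in electronic energy above the separated molecules at B3LYP-D3(BJ)/def2-SVP in the gas phase for the 3-nitrophenyl member, -3.6 kcal/mol, is lower than that for the methoxycarbonyloxy member, -1.9 kcal/mol.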